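`C[C:8]1=[N+:1]([O-:7])CCC1.CC[C:3]#[C:4]C`

A methyl group and a ring methylene sit on C8, an ethyl group on C3 and a methyl group on C4 in the reaction as drawn, `C[C:8]1=[N+:1]([O-:7])CCC1.CC[C:3]#[C:4]C>>CC[C:3]1=[C:4](C)[C@@:8]2(C)CCC[N:1]2[O:7]1`. As drawn, from left to right, this step is a 1,3-dipolar cycloaddition of a nitrone to an alkyne. The nitrone `C[C:8]1=[N+:1]([O-:7])CCC1` is a five-membered ring of C8, N1 and three methylene carbons, with a double bond C8-N1; N1 carries the positive formal charge, and O7, bonded to N1 alone, carries the negative one. The alkyne `C[C:4]#[C:3]CC` is an open chain of five carbons whose triple bond joins C3 and C4. Two bonds form: C8-C4 joins the ring carbon of the nitrone to the methyl-bearing alkyne carbon, and O7-C3 joins the oxygen to the ethyl-bearing one. C8-N1 drops to a single bond, and C4-C3 drops to a double bond. The product `CC[C:3]1=[C:4](C)[C@@:8]2(C)CCC[N:1]2[O:7]1` is drawn with neutral atoms throughout. Its new five-membered ring runs through C3, C4, C8, N1 and O7 and shares C8-N1 with the original ring. In it, C8 has four different neighbours and a defined configuration. A barrier is counted from the separated molecules; the level is B3LYP-D3(BJ)/def2-SVP throughout, and the kind of energy is electronic; the geometries are those optimised in the gas phase, and a solvent model enters by single-point energies on them. For this step the calculation gives a barrier of 11.8 kcal/mol in the gas phase and of 14.2 kcal/mol in a conductor-like polarizable continuum model of toluene; the shift with the change of medium is +2.4 kcal/mol. Looking at all 474 counted steps of this class, the median of the shifts is +2.1 kcal/mol, and +1.3 kcal/mol to +2.7 kcal/mol is the span of eight in ten; this step belongs to those counted and lies within that span. If a further step of this class is in question, the barrier in the gas phase plus 2.1 kcal/mol serves as the estimate of the one in the conductor-like model of toluene, plus or minus 0.8 kcal/mol, the span's greatest distance from the median; that margin is on the change of medium alone. Taking this step as the case, 11.8 kcal/mol plus 2.1 kcal/mol is 13.9 kcal/mol; computed in the conductor-like model of toluene, the barrier is 14.2 kcal/mol, a distance of 0.3 kcal/mol, inside the margin; the barrier in the gas phase, left as it is, lies 2.4 kcal/mol from the value computed in the conductor-like model of toluene.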